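In `Br[C:9]#[N+:7][O-:4].COB(OC)[C:1]#[CH:6]>>COB(OC)[c:1]1[o:4][n:7][c:9](Br)[cH:6]1`, two bonds have to be made, C9-C6 and O4-C1, and no bond of the drawn reactants is lost outright. The step drawn here, read from left to right, is a 1,3-dipolar cycloaddition of a nitrile oxide to an alkyne. The bromine stays on C9, the boron substituent with its two methoxy groups stays on C1, and C6 keeps its hydrogen, so the two new bonds close a ring of five atoms: C1, O4, N7, C9 and C6. Between the separated molecules and that ring lies a saddle point. How high is it? Does the number move with the kind of energy quoted, with the level of theory, with the medium around the molecules? A convention is needed before any height can be named. Energies are given in electronic energy at ωB97M-V/def2-TZVP//B3LYP-D3(BJ)/def2-SVP in the gas phase and a barrier is counted from the separated molecules, unless something else is named. On this convention the saddle point stands at an 8.6 kcal/mol barrier at ωB97M-V/def2-TZVP//B3LYP-D3(BJ)/def2-SVP in the gas phase, in electronic energy, above the separated molecules.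

The kinds of energy now come one by one, beginning from that electronic value. Zero-point energy enters the count and brings an 8.9 kcal/mol barrier at ωB97M-V/def2-TZVP//B3LYP-D3(BJ)/def2-SVP in the gas phase, in electronic energy with zero-point energy, above the separated molecules. Enthalpy is the next kind, with an 8.3 kcal/mol barrier at ωB97M-V/def2-TZVP//B3LYP-D3(BJ)/def2-SVP in the gas phase, in enthalpy, above the separated molecules. Free energy comes next, and the harmonic treatment puts the saddle point at a 20.9 kcal/mol barrier at ωB97M-V/def2-TZVP//B3LYP-D3(BJ)/def2-SVP in the gas phase, in free energy (harmonic, 1 atm), above the separated molecules. A change of standard state then places it at a 19.0 kcal/mol barrier at ωB97M-V/def2-TZVP//B3LYP-D3(BJ)/def2-SVP in the gas phase, in free energy (harmonic, 1 M), above the separated molecules. In the treatment of low modes after Grimme, the entropy of each vibration lies between that of a harmonic oscillator and that of a free rotor, closer to the rotor the softer the vibration, while zero-point energy and enthalpy stay harmonic. That treatment gives a 21.1 kcal/mol barrier at ωB97M-V/def2-TZVP//B3LYP-D3(BJ)/def2-SVP in the gas phase, in free energy (low modes after Grimme, 1 atm), above the separated molecules. At the other standard state its value is a 19.2 kcal/mol barrier at ωB97M-V/def2-TZVP//B3LYP-D3(BJ)/def2-SVP in the gas phase, in free energy (low modes after Grimme, 1 M), above the separated molecules. The same comparison can also be drawn at the level of the geometry, with each kind set against the electronic energy. At B3LYP-D3(BJ)/def2-SVP in the gas phase, free energy (harmonic, 1 M) in place of electronic energy raises the barrier, counted from the separated molecules, by 10.4 kcal/mol. For the low-mode treatment, at B3LYP-D3(BJ)/def2-SVP in the gas phase, free energy (low modes after Grimme, 1 M) in place of electronic energy raises the barrier, counted from the separated molecules, by 10.6 kcal/mol.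

What happens when the geometries stay fixed and only the method changes? With the saddle point and the minima on both sides kept as optimised at B3LYP-D3(BJ)/def2-SVP, the barrier in electronic energy above the separated molecules in the gas phase comes to 3.3 kcal/mol at B3LYP-D3(BJ)/def2-SVP, 6.9 kcal/mol at B3LYP/6-31G(d), 7.0 kcal/mol at M06-2X/6-31G(d), 11.3 kcal/mol at M06-2X/def2-TZVP and 8.6 kcal/mol at ωB97M-V/def2-TZVP. How far does each value move from the one at the level of the geometry? For the smaller basis, going from B3LYP-D3(BJ)/def2-SVP to B3LYP/6-31G(d)//B3LYP-D3(BJ)/def2-SVP, in electronic energy in the gas phase, raises the barrier, counted from the separated molecules, by 3.6 kcal/mol (this shift includes the effect of dropping the dispersion correction). With the other functional on that basis, going from B3LYP-D3(BJ)/def2-SVP to M06-2X/6-31G(d)//B3LYP-D3(BJ)/def2-SVP, in electronic energy in the gas phase, raises the barrier, counted from the separated molecules, by 3.7 kcal/mol. The step to the triple-zeta basis is the third comparison: going from B3LYP-D3(BJ)/def2-SVP to M06-2X/def2-TZVP//B3LYP-D3(BJ)/def2-SVP, in electronic energy in the gas phase, raises the barrier, counted from the separated molecules, by 8.0 kcal/mol.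

The medium around the molecules is the last setting to vary, with two solvents and two continuum models of each. For the first solvent, at B3LYP-D3(BJ)/def2-SVP, in electronic energy, a conductor-like polarizable continuum model of acetonitrile in place of the gas phase raises the barrier, counted from the separated molecules, by 1.9 kcal/mol. With its second model, at B3LYP-D3(BJ)/def2-SVP, in electronic energy, the SMD (solvation model based on density) continuum model of acetonitrile in place of the gas phase moves the barrier, counted from the separated molecules, by 0.8 kcal/mol: the two values count as about the same. The other solvent comes next: at B3LYP-D3(BJ)/def2-SVP, in electronic energy, a conductor-like polarizable continuum model of toluene in place of the gas phase raises the barrier, counted from the separated molecules, by 1.1 kcal/mol. Its second model completes the series: at B3LYP-D3(BJ)/def2-SVP, in electronic energy, the SMD (solvation model based on density) continuum model of toluene in place of the gas phase moves the barrier, counted from the separated molecules, by 0.5 kcal/mol: the two values count as about the same.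

The path ends at the closed ring. The step has a reaction energy of -83.1 kcal/mol at ωB97M-V/def2-TZVP//B3LYP-D3(BJ)/def2-SVP in the gas phase, in electronic energy, between the minima at the two ends of the path. The calculation also gives a reaction energy of -78.3 kcal/mol at B3LYP-D3(BJ)/def2-SVP in the gas phase, in electronic energy, between the minima at the two ends of the path.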